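Put yourself in the forecaster's seat. It could see the structures, the bonds that change, the level and the medium, and it saw no number from the calculation. You have the same view, so look at the step as drawn: `CN1[CH2:9][CH:4]=[C:1](O[Si](C)(C)C)[CH2:3]1>>Cn1[cH:9][cH:4][c:1](O[Si](C)(C)C)[cH:3]1.[H][H]`

As drawn, from left to right, this step is a loss of dihydrogen from a five-membered ring (a 1,4-elimination across the ring).

What can you read off the drawing? The ring holds five atoms: the nitrogen, C9, C4, C1 and C3. The nitrogen carries a methyl group, and C1 carries the trimethylsilyloxy group. C4 and C1 share the double bond of the reactant. C9 bears H9 and C3 bears H3. Two carbon-hydrogen bonds break, H9-C9 and C3-H3, and H9-H3 forms. In the drawn product, C9-C4 and C1-C3 have become double bonds, and C4-C1 has dropped to a single bond. C3 is joined directly to C1, whereas C9 is joined to C4.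

What would the climb cost? The forecaster reasoned that two strong carbon-hydrogen bonds would have to stretch before the forming hydrogen-hydrogen bond paid anything back. It reasoned that the nitrogen lone pair should join the developing ring system early and ease the climb. The forecaster concluded that the barrier would be set by that balance of cost and relief.

And the two halves of the ring? The forecaster expected the trimethylsilyloxy group to make them slightly unequal. It argued that the oxygen should feed electron density into C1, so that C3-H3 should be somewhat more advanced in cleavage than H9-C9. The forecaster judged that both bonds would be stretched beyond a normal length and still unbroken. It concluded that breaking and making would be evenly shared, and that the transition state would be central.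

Now leave the forecast behind and turn to the calculation. The level is PBE0-D3(BJ)/def2-TZVP//B3LYP-D3(BJ)/def2-SVP in the gas phase and the energies are given in free energy (harmonic, 1 M), unless something else is named; a barrier is counted from the reactant at its lowest located minimum.

How high is the climb? Keeping the structures of the saddle point and of the minima on both sides as B3LYP-D3(BJ)/def2-SVP gave them, the barrier in free energy (harmonic, 1 M) above the reactant at its lowest located minimum in the gas phase is 43.2 kcal/mol at B3LYP-D3(BJ)/def2-SVP, 45.9 kcal/mol at B3LYP-D3(BJ)/6-31G(d), 47.9 kcal/mol at M06-2X/6-31G(d), 42.4 kcal/mol at PBE0-D3(BJ)/def2-SVP and 42.6 kcal/mol at PBE0-D3(BJ)/def2-TZVP. The blind forecast of 42.0 kcal/mol for the barrier in free energy (harmonic, 1 M) above the reactant at its lowest located minimum at PBE0-D3(BJ)/def2-TZVP//B3LYP-D3(BJ)/def2-SVP in the gas phase came out 0.6 kcal/mol too low, which counts as a hit. For the step as a whole, the calculation gives a reaction energy of -1.6 kcal/mol in free energy (harmonic, 1 M) between the separate, relaxed molecules of the two sides at PBE0-D3(BJ)/def2-TZVP//B3LYP-D3(BJ)/def2-SVP in the gas phase.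

How far do the bonds stretch? Take the bond on C9, where the optimised structures have an H9-C9 distance of 1.12 Å at the reactant end of the path and an H9-C9 distance of 1.51 Å at the transition state. The forecast of 1.42 Å for H9-C9 came out 0.09 Å too short, which counts as a hit. Across the ring stand a C3-H3 distance of 1.12 Å at the reactant end of the path and a C3-H3 distance of 1.51 Å at the transition state. The forecast of 1.48 Å for C3-H3 came out 0.03 Å too short, which counts as a hit. What about the two departing hydrogens? Between them you find an H9-H3 distance of 1.11 Å, and then an H9-H3 distance of 0.76 Å at the product end of the path.

Which motion carries the system over the top? The saddle point has a single imaginary frequency of 1619i cm-1. Of the stretching of the three forming and breaking bonds in the imaginary mode, H9-H3 makes up 58%. Of the stretching of the three forming and breaking bonds in the imaginary mode, H9-C9 makes up 21%. Of the stretching of the three forming and breaking bonds in the imaginary mode, C3-H3 makes up 21%.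

Now for the electrons. By bond order is meant the Wiberg bond order in the IAO basis, by charge the IAO charge, at B3LYP-D3(BJ)/def2-SVP. The three bonds to hydrogen show H9-C9 with a bond order of 0.48 at the transition state, C3-H3 with a bond order of 0.47 and H9-H3 with a bond order of 0.40. Inside the ring you meet C9-C4 with a bond order of 1.20, C1-C3 with a bond order of 1.16 and C4-C1 with a bond order of 1.56. And the hydrogens themselves? One of them has H9 with a charge of 0.09 e at the reactant end of the path and H9 with a charge of -0.04 e at the transition state. Its partner has H3 with a charge of 0.10 e at the reactant end of the path and H3 with a charge of -0.02 e at the transition state.

How does the motion unfold? The path runs in one stage, and along the path C3-H3 and H9-C9 change together. C3-H3 and H9-C9 are about equally far along at the transition state. H9-H3 has covered 40% of the way to its product bond order at the transition state. The three forming and breaking bonds have made 46% of their change in bond order on average. As for the overall shape of the saddle point, the blind forecast that the transition state would be central holds: this is a central transition state.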